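Which groups sit on the reacting atoms of `CC[N+:7](=[CH2:8])[O-:3].CCC(=O)/[CH:4]=[CH:6]\C>>CCC(=O)[C@@H:4]1[CH2:8][N:7](CC)[O:3][C@@H:6]1C`? C8 is a methylene end bonded to N7, and N7 also carries an ethyl group and O3. C4 carries the propanoyl group and C6 a methyl group, and these two carbons are joined by a cis double bond. The step drawn here, read from left to right, is a 1,3-dipolar cycloaddition of a nitrone to an alkene.

Which bonds have to change? Two bonds form, C8-C4 and O3-C6, while C8-N7 drops to a single bond and C4-C6 drops to a single bond. A ring of five atoms closes in the product.

What could anyone expect before seeing a number? The forecaster reasoned that both substituents of the cis alkene would have to swing into the ring and that the ethyl group on N7 would hinder the approach. It expected a barrier above that of a terminal or trans alkene. The forecaster reasoned that two new sigma bonds would replace the two pi bonds. It expected a clearly exothermic step that the adjacent methyl and propanoyl groups would temper slightly.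

What has to be fixed before a barrier can be quoted? Unless the sentence names something else, read every energy as electronic energy at ωB97M-V/def2-TZVP on geometries from B3LYP-D3(BJ)/def2-SVP in the gas phase and every barrier as measured from the separated molecules. The calculation arrives at a barrier of 7.1 kcal/mol at ωB97M-V/def2-TZVP//B3LYP-D3(BJ)/def2-SVP in the gas phase, in electronic energy, above the separated molecules. On the height of the climb, the blind forecast of 15.0 kcal/mol for the barrier in electronic energy above the separated molecules at ωB97M-V/def2-TZVP//B3LYP-D3(BJ)/def2-SVP in the gas phase turned out 7.9 kcal/mol too high.

But is the separated pair the proper zero? The partners also form a complex at the reactant end of the path, and from it the climb comes to a barrier of 13.7 kcal/mol at ωB97M-V/def2-TZVP//B3LYP-D3(BJ)/def2-SVP in the gas phase, in electronic energy, above the complex of the two partners. How far apart do the two zeros lie at the level of the geometries? Counted from the complex of the two partners the barrier in electronic energy at B3LYP-D3(BJ)/def2-SVP in the gas phase is 9.1 kcal/mol higher than counted from the separated molecules. One caution: in a basis of this size each partner borrows the other's basis functions once the two are close, which lowers the complex and the transition state by a few kcal/mol against the separated molecules (basis-set superposition).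

What happens when the method changes and the structures stay? One set of structures, the saddle point and the minima on both sides as optimised at B3LYP-D3(BJ)/def2-SVP, gives a barrier in electronic energy above the separated molecules in the gas phase of 2.7 kcal/mol at B3LYP-D3(BJ)/def2-SVP, 2.4 kcal/mol at M06-2X/6-31G(d), 7.3 kcal/mol at M06-2X/def2-TZVP, 9.4 kcal/mol at ωB97X-D/def2-TZVP and 7.1 kcal/mol at ωB97M-V/def2-TZVP. How far does each method move the barrier from the value at the level of the geometries? Going from B3LYP-D3(BJ)/def2-SVP to M06-2X/6-31G(d)//B3LYP-D3(BJ)/def2-SVP, in electronic energy in the gas phase, moves the barrier, counted from the separated molecules, by 0.3 kcal/mol: the two values count as about the same. Next, going from B3LYP-D3(BJ)/def2-SVP to M06-2X/def2-TZVP//B3LYP-D3(BJ)/def2-SVP, in electronic energy in the gas phase, raises the barrier, counted from the separated molecules, by 4.6 kcal/mol. Then, going from B3LYP-D3(BJ)/def2-SVP to ωB97X-D/def2-TZVP//B3LYP-D3(BJ)/def2-SVP, in electronic energy in the gas phase, raises the barrier, counted from the separated molecules, by 6.7 kcal/mol.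

And what of the medium, so far a vacuum? At B3LYP-D3(BJ)/def2-SVP, in electronic energy, a conductor-like polarizable continuum model of acetonitrile in place of the gas phase raises the barrier, counted from the separated molecules, by 3.9 kcal/mol; at B3LYP-D3(BJ)/def2-SVP, in electronic energy, the SMD (solvation model based on density) continuum model of acetonitrile in place of the gas phase raises the barrier, counted from the separated molecules, by 3.6 kcal/mol. For the other solvent, at B3LYP-D3(BJ)/def2-SVP, in electronic energy, a conductor-like polarizable continuum model of toluene in place of the gas phase raises the barrier, counted from the separated molecules, by 2.1 kcal/mol; at B3LYP-D3(BJ)/def2-SVP, in electronic energy, the SMD (solvation model based on density) continuum model of toluene in place of the gas phase raises the barrier, counted from the separated molecules, by 2.5 kcal/mol.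

Where does the step lead? The path ends with a reaction energy of -25.6 kcal/mol at ωB97M-V/def2-TZVP//B3LYP-D3(BJ)/def2-SVP in the gas phase, in electronic energy, between the minima at the two ends of the path. The geometries' own method has a reaction energy of -18.6 kcal/mol at B3LYP-D3(BJ)/def2-SVP in the gas phase, in electronic energy, between the minima at the two ends of the path. The step carries a reaction energy of -35.2 kcal/mol at ωB97M-V/def2-TZVP//B3LYP-D3(BJ)/def2-SVP in the gas phase, in electronic energy, between the separate, relaxed molecules of the two sides. The blind forecast of -29.0 kcal/mol for the reaction energy in electronic energy between the separate, relaxed molecules of the two sides at ωB97M-V/def2-TZVP//B3LYP-D3(BJ)/def2-SVP in the gas phase turned out 6.2 kcal/mol too high.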